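`C[C:2](N)=[O:7].C/[N:4]=[CH:5]\N`

The single change sits on C2, the carbonyl carbon of the first reactant. In the amino member that reactant is `C[C:2](N)=[O:7]`, with an amino group on C2; in the hydrogen member it is `CC=O`, with a hydrogen in that place. The second reactant, `C/N=C\N`, is common to the two. Written out for the amino member, the reaction is `C[C:2](N)=[O:7].C/[N:4]=[CH:5]\N>>C[N:4]1[C:2](C)(N)[O:7][CH:5]1N`. Two bonds form, N4-C2 and C5-O7, and the product is a ring of four atoms made of N4, C2, O7 and C5. In the drawn structures C2-O7 drops to a single bond and C5-N4 drops to a single bond as well. The varied group therefore stands directly on an atom that gains a bond.

What does an amino group on C2 do to the barrier? How far has each new bond come at the saddle point, and how long is it there? Where does the product side stand in energy?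

For the energies, the level is B3LYP-D3/TZVP in the gas phase and the energies are given in electronic energy, unless something else is named; a barrier is counted from the separate reactants, each as the data set optimised it on its own. The energies are the RGD1 data set's own, at B3LYP-D3/TZVP; the set assigned each saddle point to its reaction with a trained classifier and reports no path followed from any of them at a DFT level; bond orders and charges are ours, at B3LYP-D3(BJ)/def2-SVP on the data set's geometries. On the barrier, the calculation finds that from the hydrogen member to the amino member the barrier in electronic energy at B3LYP-D3/TZVP in the gas phase (above the separate reactants, each as the data set optimised it on its own) goes up by 11.7 kcal/mol, from 29.3 kcal/mol to 41.0 kcal/mol.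

Now the two saddle points, set side by side. In each of them the reacting atoms form a ring of four atoms. A word on the measure used for the bonds: the bond orders are of Wiberg's kind, in the IAO basis, at B3LYP-D3(BJ)/def2-SVP on the data set's geometries.

The group stands on C2. The bond to ask about next is N4-C2, the new bond to that very carbon. On its share of change, the share of its change in bond order that N4-C2 has made at the transition state of the hydrogen member, 84%, is larger than that at the transition state of the amino member, 78%. On its length, N4-C2 at the transition state of the hydrogen member, 1.55 Å, is shorter than that bond at the transition state of the amino member, 1.60 Å.

The other new bond, C5-O7, closes the ring at the side away from the varied group. For this bond, the share of its change in bond order that C5-O7 has made at the transition state of the hydrogen member, 29%, and that at the transition state of the amino member, 30%, are about the same. In length, C5-O7 at the transition state of the amino member, 2.08 Å, is shorter than that bond at the transition state of the hydrogen member, 2.13 Å.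

Which of the two new bonds has come further within each member? For the amino member, N4-C2 is further along than C5-O7 at the transition state of the amino member. For the hydrogen member, N4-C2 is further along than C5-O7 at the transition state of the hydrogen member. As to where the saddle point lies between the two sides, the transition state is central in both members.

That leaves the product side, where the amino group sits on a ring carbon bonded to N4 and O7. The computed result is that the reaction energy in electronic energy at B3LYP-D3/TZVP in the gas phase (between the molecules of the two sides, each as the data set optimised it on its own) for the hydrogen member, 5.7 kcal/mol, is lower than that for the amino member, 16.8 kcal/mol.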